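`Fc1c(F)c(F)c([C:2]#[N+:5][S-:8])c(F)c1F.CS[CH:7]=[CH2:9]`

Both reactions start from the same alkene, `[CH2:9]=[CH:7]SC`. In it, C7 carries the methylthio group and C9 is the bare methylene end. The other partner is a chain of C2, N5 and S8 with an aryl ring on C2. C2-C7 and S8-C9 form, C7-C9 drops to a single bond, C2-N5 drops to a double bond, and a ring closes.

What is changed, and where? The group stands directly on C2, an atom that gains a bond: pentafluorophenyl in `Fc1c(F)c(F)c([C:2]#[N+:5][S-:8])c(F)c1F`, 2-fluorophenyl in `Fc1ccccc1C#[N+][S-]`. Nothing else differs.

Which member should have the lower barrier? The forecaster reasoned that the methylthio group would make the alkene the electron-rich partner. It reasoned that the rate would depend mainly on the level of the empty orbital of the dipole. The forecaster expected the five fluorines to draw electron density out of the ring and to shrink the frontier gap with the alkene. The forecaster expected the pentafluorophenyl member to have the lower barrier, and it guessed a definite size for the gap.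

Barriers are counted from the separated molecules; unless something else is named they are given in electronic energy, in the gas phase, at ωB97M-V/def2-TZVP//B3LYP-D3(BJ)/def2-SVP. On the direction of the effect, the blind forecast that the pentafluorophenyl member would have the lower barrier holds: the barrier in electronic energy above the separated molecules at ωB97M-V/def2-TZVP//B3LYP-D3(BJ)/def2-SVP in the gas phase for the 2-fluorophenyl member, 10.9 kcal/mol, is higher than that for the pentafluorophenyl member, 8.3 kcal/mol. The blind forecast of 2.0 kcal/mol for the gap by which the pentafluorophenyl member would lie below the other, both barriers taken in electronic energy above the separated molecules at ωB97M-V/def2-TZVP//B3LYP-D3(BJ)/def2-SVP in the gas phase, came out 0.6 kcal/mol too small, which counts as a hit. Set side by side, the barrier in electronic energy above the separated molecules at ωB97M-V/def2-TZVP//B3LYP-D3(BJ)/def2-SVP in the gas phase of the pentafluorophenyl member lies 2.6 kcal/mol below that of the 2-fluorophenyl member.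

What do the two transition states look like? The bond to ask about is C2-C7, at the carbon that carries the ring, and then S8-C9 at the other end of the chain. Bond orders are Wiberg bond orders in the IAO basis, at B3LYP-D3(BJ)/def2-SVP. For both bonds, the two members are about the same in the C2-C7 distance, the S8-C9 distance, the mean share of their change in bond order that the two forming bonds have made and the synchronicity, all at the transition state.

How do the two forming bonds stand against each other within a member? At the transition state of the pentafluorophenyl member, S8-C9 and C2-C7 are about equally far along, and S8-C9 and C2-C7 are about equally far along at the transition state of the 2-fluorophenyl member.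

Where on the path does the saddle point stand? The transition state is early in both members.

Where does the step end, once the ring is closed? The reaction energy in electronic energy between the separate, relaxed molecules of the two sides at ωB97M-V/def2-TZVP//B3LYP-D3(BJ)/def2-SVP in the gas phase for the pentafluorophenyl member, -53.7 kcal/mol, is lower than that for the 2-fluorophenyl member, -51.3 kcal/mol.

And the barriers at the geometry's own level? The barrier in electronic energy above the separated molecules at B3LYP-D3(BJ)/def2-SVP in the gas phase for the 2-fluorophenyl member, 6.1 kcal/mol, is higher than that for the pentafluorophenyl member, 4.3 kcal/mol.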